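Let us begin with what the forecaster could see, and what it could not. It had the drawing that we put on the board now, along with the list of bonds that change: `CCCCCCC[N@H+:6](Cc1nc2ccccc2o1)[C@:8](Oc1ccccc1)(OC(C)(C)C)[O-:10].[c:9]1(cccc[nH:1]1)=[O:2]>>[OH:10][C@:8]([N:6](CCCCCCC)Cc1nc2c(cccc2)o1)(OC(C)(C)C)Oc1ccccc1.c1cc[c:9]([OH:2])[n:1]c1`. It had no energy, no length and no bond order from the calculation.

What can all of us read off the drawing? On the left stands the substrate. Its carbon C8 carries four groups: O10 with a negative formal charge, a phenoxy group, a tert-butoxy group and N6. That nitrogen bears a heptyl chain, a benzoxazolylmethyl group, the hydrogen H6 and a positive formal charge. Beside it we have the pyridone, with H1 on N1 and O2 double-bonded to C9. Two bonds form, O10-H1 and H6-O2, and two break, N6-H6 and N1-H1.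

The step is a proton relay by way of 2-pyridone that turns a zwitterionic tetrahedral adduct into the neutral form.

Now we retell what the forecaster made of this. The forecaster pictured the pyridone sitting across the substrate. It pictured N1-H1 pointing at O10 and O2 accepting H6. The forecaster reasoned that light hydrogens moving between partners held close should need scarcely any reorganisation of the heavy atoms. The forecaster inferred its barrier from this.

Then it turned to the lengths. The forecaster reasoned that the driving force lay mainly in O10 taking H1. That transfer should be the one in front, with N1-H1 stretched toward a shared position. The forecaster reasoned that H6 should move second, since O2 would become strongly basic only once N1 had lost its proton. N6-H6 should therefore be stretched only modestly beyond a normal ammonium bond.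

We leave the forecast here and take up the calculation.

Both energies and geometries were taken from OrbMol v2, which is a neural network potential. For all that comes now, gas-phase electronic energy is meant, measured from the minimum on the reactant side, unless noted; at the reactant end the molecules lie together as one complex.

Between the two sides of our drawing the computation returns a -1.5 kcal/mol reaction energy from start to end of the path, where the products lie together as one complex. How high is the saddle point? We find a barrier of 6.4 kcal/mol. The blind guess of 3.0 kcal/mol for the barrier ended up 3.4 kcal/mol too low. The path was traced from a single starting conformer.

Let us look at the saddle point itself, and at the ammonium side of the substrate. The reactant shows an N6-H6 separation of 1.04 Å in the path's first minimum, and the transition state shows N6-H6 of length 1.14 Å at the transition state. The forecast of 1.12 Å for N6-H6 was 0.02 Å too short.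

What about the new partner of that hydrogen? The saddle point has an H6-O2 separation of 1.42 Å in the transition state, and the product has H6-O2 of length 0.99 Å at the path's end.

Before we write any bond orders on the board, one note: GFN2-xTB supplied the Wiberg bond orders. Around H6 we read a bond order of 0.63 for N6-H6 in the transition structure and a bond order of 0.25 for H6-O2. Around H1 we read a bond order of 0.59 for O10-H1 and a bond order of 0.26 for N1-H1. Among the heavy atoms of the substrate, the saddle point has a bond order of 1.10 for C8-O10 and a bond order of 0.82 for N6-C8. In the pyridone ring we read a bond order of 1.36 for O2-C9.

Back to lengths, and to the oxygen that receives H1. The transition state has O10-H1 of length 1.09 Å in the transition state, and the product has O10-H1 of length 1.00 Å in the path's last minimum. Set against the other forming bond, O10-H1 in the transition structure, 1.09 Å, is shorter than H6-O2, 1.42 Å.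

That leaves the pyridone nitrogen. The reactant has N1-H1 of length 1.04 Å in the path's first minimum, and the transition state has N1-H1 of length 1.45 Å in the transition structure. The forecast of 1.30 Å for N1-H1 was 0.15 Å too short. The potential was built to copy ωB97M-V in def2-TZVPD. The energy of the saddle point was lowered by three tenths of a kcal/mol, a shift fitted to DFT on like steps.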